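The cyclopropyl member: `C/[N+:1]([O-:8])=[CH:2]/C1CC1.N#CC[C:6]#[CH:4]>>C[N:1]1[O:8][CH:4]=[C:6](CC#N)[C@@H:2]1C1CC1`. The vinyl member: `C=C/[CH:2]=[N+:1](/C)[O-:8].N#CC[C:6]#[CH:4]>>C=C[C@H:2]1[N:1](C)[O:8][CH:4]=[C:6]1CC#N`. Taken from left to right as drawn, the one reaction is a 1,3-dipolar cycloaddition of a nitrone to an alkyne and so is the other.

Swap the cyclopropyl group on C2 for a vinyl group and the cyclopropyl member becomes the vinyl member; that is the single change between the two drawings. On the left-hand side of each stands a nitrone, with a methyl group on N1, a formal plus charge on N1 and a formal minus charge on O8. Beside it stands the same terminal alkyne: C4 carries hydrogen, and C6 carries the cyanomethyl group. On the right-hand side stands one neutral molecule, built on a ring of five atoms running N1, O8, C4, C6, C2. Two new bonds close that ring: C2-C6 and O8-C4. C2-N1 drops to a single bond, and C6-C4, a triple bond on the left, is a double bond on the right. The formal charges on N1 and O8 are gone. The changed group sits directly on C2 on both sides, and C2 is an atom whose bonds change: on the left it is double-bonded to N1, on the right it is a ring carbon bonded to N1 and C6. None of the group's own bonds changes in either member.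

Either member's reaction energy is a difference between the separate, relaxed molecules of the two sides: right-hand side less left-hand side; the structures of reactants and products were optimised once, at B3LYP-D3(BJ)/def2-SVP, and both levels use them; what is compared throughout is the electronic reaction energy in the gas phase; lower means more negative or less positive, and a lower member is named only where the two differ by more than 1.0 kcal/mol. The cyclopropyl member's reaction energy at B3LYP-D3(BJ)/def2-SVP amounts to -52.5 kcal/mol, the vinyl member's to -46.2 kcal/mol; the cyclopropyl member's reaction energy is the lower of the two, by 6.3 kcal/mol. Taken at ωB97M-V/def2-TZVP, the reaction energy is -52.3 kcal/mol in the cyclopropyl member's case and -48.5 kcal/mol in the vinyl member's: the cyclopropyl member is lower in reaction energy by 3.8 kcal/mol. The difference, the vinyl member's reaction energy less the cyclopropyl member's, is what a formal exchange would cost or give: the vinyl member's reaction forwards together with the cyclopropyl member's backwards. The shifts from B3LYP-D3(BJ)/def2-SVP to ωB97M-V/def2-TZVP are +0.2 kcal/mol (the cyclopropyl member) and -2.3 kcal/mol (the vinyl member); the difference between the two changes by 2.5 kcal/mol, from +6.3 kcal/mol to +3.8 kcal/mol. The count for this class covers 293 pairs built from 297 reactions: the median shift of a reaction energy is 0.9 kcal/mol in size, the median change of a difference 0.7 kcal/mol; eight in ten differences change by 1.9 kcal/mol or less; for the 188 pairs that can be ranked at B3LYP-D3(BJ)/def2-SVP, the ranking at ωB97M-V/def2-TZVP is the same in 174, reversed in none and too close to call in 14; this pair is part of that count. For one more pair from the class, the difference at B3LYP-D3(BJ)/def2-SVP serves as the estimate at ωB97M-V/def2-TZVP, to within 1.9 kcal/mol eight times out of ten; the lower member stays the lower in 174 of 188 pairs that can be ranked; one reaction energy alone shifts by 0.9 kcal/mol in the median, more than the 0.7 kcal/mol of a difference but short of double; whether either level is right in itself, these counts do not say. Carried over unchanged, this pair's difference would be off by 2.5 kcal/mol, outside the 1.9 kcal/mol allowed; the cyclopropyl member stays the lower member, at B3LYP-D3(BJ)/def2-SVP and at ωB97M-V/def2-TZVP.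

How often such an estimate holds was counted on some computed cases of the class; for further cases it may hold less often.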